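`[N-:9]=[N+:2]=[O:3].COC(=O)CC[C:1]#[CH:5]`

The ring of atoms in which the bonds change at the saddle point has five members, O3, N2, N9, C5 and C1, drawn here in their two molecules: `[N-:9]=[N+:2]=[O:3].COC(=O)CC[C:1]#[CH:5]>>COC(=O)CC[c:1]1[o:3][n:2][n:9][cH:5]1`. The step drawn here, read from left to right, is a 1,3-dipolar cycloaddition of nitrous oxide to an alkyne. Nitrous oxide, `[N-:9]=[N+:2]=[O:3]`, is an open chain of three atoms: N9 carries the formal negative charge, the central N2 carries the formal positive charge, and O3 stands at the other end, double-bonded to N2. The alkyne, `[CH:5]#[C:1]CCC(=O)OC`, has its triple bond C1-C5 at the end of a chain: C5 bears one hydrogen, and C1 bears two methylene groups that lead to a methyl ester group. O3-C1 and N9-C5 form. O3-N2 drops to a single bond, and C1-C5, triple in the alkyne, becomes a double bond. The product, `COC(=O)CC[c:1]1[cH:5][n:9][n:2][o:3]1`, has a new five-membered ring with no formal charge on any atom, in which C1 bears O3 and the chain, and C5 bears N9 and the hydrogen. In this class two molecules meet at the saddle point; level, geometries and harmonic frequencies: B3LYP-D3(BJ)/def2-SVP, gas phase; both barriers count from the separated molecules. No vibration is ever at rest; what all of them keep at absolute zero is the zero-point energy, and its change enters the barrier. This step has an electronic barrier of 22.9 kcal/mol; with zero-point energy it stands at 23.7 kcal/mol: a correction of +0.8 kcal/mol. Four in five of 119 counted steps of the class show a correction from +0.5 kcal/mol to +0.7 kcal/mol, median +0.6 kcal/mol; this step's correction lies over that range. On a further step of the class add 0.6 kcal/mol to the electronic barrier and keep a margin of 0.1 kcal/mol: that held in at least four of five counted steps. For this step the sum is 23.5 kcal/mol, the computed barrier 23.7 kcal/mol: a gap of 0.2 kcal/mol, outside the margin.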